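Let us start with what stands on the board: `Oc1ccc([C:4]([O:3][CH2:1][CH:9]=[CH2:8])=[CH2:2])cc1`. C4 carries three things: the hydroxyphenyl ring, the terminal methylene C2 through a double bond, and the ether oxygen O3. O3 in turn holds the methylene C1, and C1 is joined to C9, which is doubly bonded to the terminal carbon C8. The phenol hydroxyl group sits across the six-membered ring from C4 and is joined to none of the labelled atoms.

Now the product, `Oc1ccc([C:4](=[O:3])[CH2:2][CH2:8][CH:9]=[CH2:1])cc1`. We read the changes off the two drawings. C2-C8 forms. O3-C1 breaks. C4-O3 rises to a double bond, and we get the ketone next to the ring. C1-C9 rises to a double bond, giving the new terminal alkene. C2-C4 drops to a single bond, and C9-C8 drops to a single bond. At the saddle point the reacting atoms form a ring of six atoms, a chair.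

The saddle point and the minima on both sides were optimised at B3LYP-D3(BJ)/def2-SVP in the gas phase; every other level we bring in is a single point on those structures. What do we want to learn? How high is the barrier at the geometry's own level? What does each of the other levels make of it? And what does the reaction energy come to?

One convention for us all: unless something else is named, an energy here is an electronic energy at B3LYP-D3(BJ)/def2-SVP in the gas phase, and a barrier is counted from the reactant at its lowest located minimum.

For the barriers, keeping the structures of the saddle point and of the minima on both sides as B3LYP-D3(BJ)/def2-SVP gave them, the barrier in electronic energy above the reactant at its lowest located minimum in the gas phase is 23.8 kcal/mol at B3LYP-D3(BJ)/def2-SVP, 25.8 kcal/mol at B3LYP/6-31G(d), 25.9 kcal/mol at PBE0-D3(BJ)/def2-SVP, 28.3 kcal/mol at ωB97X-D/6-311+G(d,p) and 29.3 kcal/mol at ωB97X-D/def2-TZVP.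

Next the reaction energies. At the geometry's own level we have a reaction energy in electronic energy between the separate, relaxed molecules of the two sides at B3LYP-D3(BJ)/def2-SVP in the gas phase that comes to -22.3 kcal/mol. Then comes a reaction energy in electronic energy between the separate, relaxed molecules of the two sides at B3LYP/6-31G(d)//B3LYP-D3(BJ)/def2-SVP in the gas phase that comes to -22.8 kcal/mol. We also have a reaction energy in electronic energy between the separate, relaxed molecules of the two sides at PBE0-D3(BJ)/def2-SVP//B3LYP-D3(BJ)/def2-SVP in the gas phase that comes to -23.6 kcal/mol. With the fourth level we find a reaction energy in electronic energy between the separate, relaxed molecules of the two sides at ωB97X-D/6-311+G(d,p)//B3LYP-D3(BJ)/def2-SVP in the gas phase that comes to -24.4 kcal/mol. The fifth yields a reaction energy in electronic energy between the separate, relaxed molecules of the two sides at ωB97X-D/def2-TZVP//B3LYP-D3(BJ)/def2-SVP in the gas phase that comes to -23.5 kcal/mol.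

Finally we write the shifts of the barrier in the same order. Set against B3LYP-D3(BJ)/def2-SVP, B3LYP/6-31G(d)//B3LYP-D3(BJ)/def2-SVP raises the barrier, counted from the reactant at its lowest located minimum, by 2.0 kcal/mol, both in electronic energy in the gas phase. Set against B3LYP-D3(BJ)/def2-SVP, PBE0-D3(BJ)/def2-SVP//B3LYP-D3(BJ)/def2-SVP raises the barrier, counted from the reactant at its lowest located minimum, by 2.1 kcal/mol, both in electronic energy in the gas phase. Set against B3LYP-D3(BJ)/def2-SVP, ωB97X-D/6-311+G(d,p)//B3LYP-D3(BJ)/def2-SVP raises the barrier, counted from the reactant at its lowest located minimum, by 4.5 kcal/mol, both in electronic energy in the gas phase. Set against B3LYP-D3(BJ)/def2-SVP, ωB97X-D/def2-TZVP//B3LYP-D3(BJ)/def2-SVP raises the barrier, counted from the reactant at its lowest located minimum, by 5.5 kcal/mol, both in electronic energy in the gas phase.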